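`Clc1ccc([N:3]=[N+:5]=[N-:2])cc1.C[C:4](CC#N)=[CH2:8]`

The ring in which the bonds change holds five atoms, N3, N5 and N2 of the azide and C8 and C4 of the alkene, in `Clc1ccc([N:3]=[N+:5]=[N-:2])cc1.C[C:4](CC#N)=[CH2:8]>>C[C@:4]1(CC#N)[N:2]=[N:5][N:3](c2ccc(Cl)cc2)[CH2:8]1`. As drawn, from left to right, this step is a 1,3-dipolar cycloaddition of an azide to an alkene. N3 carries the chlorophenyl group, C8 is the methylene end of the alkene, and C4 bears a methyl group and a cyanomethyl group. Two bonds form, N3-C8 and N2-C4. N3-N5 drops to a single bond, and C8-C4 drops to a single bond. The product `C[C@@]1(CC#N)CN(c2ccc(Cl)cc2)N=N1` holds a five-membered ring of three nitrogen atoms in a row and two carbon atoms.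

How high does the saddle point of this step stand above the separated molecules? Is that height one number, or does it depend on the kind of energy and on the level of theory? How far does each choice move it? The saddle point stays the same throughout; only the way of counting its height changes.

What follows is electronic energy at ωB97M-V/def2-TZVP on geometries from B3LYP-D3(BJ)/def2-SVP in the gas phase, with each barrier counted from the separated molecules, wherever nothing else is named. Counted that way, the step has a barrier of 19.1 kcal/mol in electronic energy above the separated molecules at ωB97M-V/def2-TZVP//B3LYP-D3(BJ)/def2-SVP in the gas phase. The first correction gives a barrier of 20.1 kcal/mol in electronic energy with zero-point energy above the separated molecules at ωB97M-V/def2-TZVP//B3LYP-D3(BJ)/def2-SVP in the gas phase. At B3LYP-D3(BJ)/def2-SVP in the gas phase, electronic energy with zero-point energy in place of electronic energy moves the barrier, counted from the separated molecules, by 1.0 kcal/mol: the two values count as about the same. The enthalpy of activation is the difference in enthalpy between the saddle point and the separated reactants. The step then has a barrier of 19.6 kcal/mol in enthalpy above the separated molecules at ωB97M-V/def2-TZVP//B3LYP-D3(BJ)/def2-SVP in the gas phase. At B3LYP-D3(BJ)/def2-SVP in the gas phase, enthalpy in place of electronic energy moves the barrier, counted from the separated molecules, by 0.5 kcal/mol: the two values count as about the same. Free energy comes next, and the saddle point stands at a barrier of 33.1 kcal/mol in free energy (harmonic, 1 atm) above the separated molecules at ωB97M-V/def2-TZVP//B3LYP-D3(BJ)/def2-SVP in the gas phase. At B3LYP-D3(BJ)/def2-SVP in the gas phase, free energy (harmonic, 1 atm) in place of electronic energy raises the barrier, counted from the separated molecules, by 14.0 kcal/mol. Treating the low modes differently yields a barrier of 34.2 kcal/mol in free energy (low modes after Grimme, 1 atm) above the separated molecules at ωB97M-V/def2-TZVP//B3LYP-D3(BJ)/def2-SVP in the gas phase. At B3LYP-D3(BJ)/def2-SVP in the gas phase, free energy (low modes after Grimme, 1 atm) in place of electronic energy raises the barrier, counted from the separated molecules, by 15.1 kcal/mol. The standard state is the remaining setting. Its change yields a barrier of 31.2 kcal/mol in free energy (harmonic, 1 M) above the separated molecules at ωB97M-V/def2-TZVP//B3LYP-D3(BJ)/def2-SVP in the gas phase. At B3LYP-D3(BJ)/def2-SVP in the gas phase, free energy (harmonic, 1 M) in place of electronic energy raises the barrier, counted from the separated molecules, by 12.1 kcal/mol. The low-mode treatment at that standard state yields a barrier of 32.3 kcal/mol in free energy (low modes after Grimme, 1 M) above the separated molecules at ωB97M-V/def2-TZVP//B3LYP-D3(BJ)/def2-SVP in the gas phase. At B3LYP-D3(BJ)/def2-SVP in the gas phase, free energy (low modes after Grimme, 1 M) in place of electronic energy raises the barrier, counted from the separated molecules, by 13.2 kcal/mol.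

The geometries now stay fixed and the level of theory alone varies. On the geometries optimised at B3LYP-D3(BJ)/def2-SVP, the saddle point's and those of the minima on both sides, the barrier in electronic energy above the separated molecules in the gas phase comes to 12.9 kcal/mol at B3LYP-D3(BJ)/def2-SVP, 13.0 kcal/mol at PBE0-D3(BJ)/def2-SVP, 18.5 kcal/mol at ωB97X-D/6-311+G(d,p) and 19.1 kcal/mol at ωB97M-V/def2-TZVP. With B3LYP-D3(BJ)/def2-SVP as the reference, PBE0-D3(BJ)/def2-SVP//B3LYP-D3(BJ)/def2-SVP moves the barrier, counted from the separated molecules, by no more than 0.1 kcal/mol, in electronic energy in the gas phase: the two values count as about the same. With B3LYP-D3(BJ)/def2-SVP as the reference, ωB97X-D/6-311+G(d,p)//B3LYP-D3(BJ)/def2-SVP gives a barrier, counted from the separated molecules, that is 5.6 kcal/mol higher, in electronic energy in the gas phase.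

The step closes with a reaction energy of -20.5 kcal/mol in electronic energy between the minima at the two ends of the path at B3LYP-D3(BJ)/def2-SVP in the gas phase. The step shows a reaction energy of -25.2 kcal/mol in electronic energy between the minima at the two ends of the path at ωB97M-V/def2-TZVP//B3LYP-D3(BJ)/def2-SVP in the gas phase.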